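Start with the groups on the reacting atoms, as drawn: `CC(C)/[CH:5]=[S+:2]/[O-:3].C[C:1](C(=O)C(F)(F)F)=[CH2:6]>>CC(C)[C@@H:5]1[S:2][O:3][CH2:6][C@:1]1(C)C(=O)C(F)(F)F`. What do you see on the left? C5 carries an isopropyl group and a hydrogen, and a double bond joins it to S2, which bears O3. And on the right? C1 carries a methyl group and a trifluoroacetyl group, and a double bond joins it to C6, a methylene end.

As drawn, from left to right, this step is a 1,3-dipolar cycloaddition of a sulfine (a thiocarbonyl oxide) to an alkene.

Which bonds must change? C5-C1 and O3-C6 form, and a five-membered ring closes through C5, S2, O3, C6 and C1. In the same step, C5-S2 drops to a single bond, and C1-C6 drops to a single bond.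

How high should the climb be, and where should it end? The forecaster reasoned that the trifluoroacetyl group made the alkene electron-poor and well matched to the carbon of the sulfine, which it took, probably wrongly, for the nucleophilic end; in the usual picture that end is the oxygen. It thought that the charge separation of the dipole would be quenched on ring closure. It also argued that the weak carbon-sulfur pi bond should make the step downhill. Against that, the forecaster argued that a quaternary C1 beside the isopropyl group on C5 should push the barrier up and trim the energy released.

Now you need numbers, and one convention: unless something else is named, an energy here is an electronic energy at ωB97M-V/def2-TZVP on geometries from B3LYP-D3(BJ)/def2-SVP in the gas phase, and a barrier is counted from the separated molecules. What does the saddle point cost? The calculation finds a barrier of 13.5 kcal/mol in electronic energy above the separated molecules at ωB97M-V/def2-TZVP//B3LYP-D3(BJ)/def2-SVP in the gas phase. The blind forecast of 16.0 kcal/mol for the barrier in electronic energy above the separated molecules at ωB97M-V/def2-TZVP//B3LYP-D3(BJ)/def2-SVP in the gas phase lies 2.5 kcal/mol over the calculated value.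

But is that the only barrier you can quote? Begin with zero-point energy, which brings you to a barrier of 15.0 kcal/mol in electronic energy with zero-point energy above the separated molecules at ωB97M-V/def2-TZVP//B3LYP-D3(BJ)/def2-SVP in the gas phase. Enthalpy comes next, with a barrier of 14.5 kcal/mol in enthalpy above the separated molecules at ωB97M-V/def2-TZVP//B3LYP-D3(BJ)/def2-SVP in the gas phase. Then you reach free energy and a barrier of 28.6 kcal/mol in free energy (harmonic, 1 atm) above the separated molecules at ωB97M-V/def2-TZVP//B3LYP-D3(BJ)/def2-SVP in the gas phase. A new treatment of the low modes brings a barrier of 29.4 kcal/mol in free energy (low modes after Grimme, 1 atm) above the separated molecules at ωB97M-V/def2-TZVP//B3LYP-D3(BJ)/def2-SVP in the gas phase.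

What is left to choose? The standard state is the reference condition to which a free energy refers: a fixed concentration for a dissolved species, a fixed pressure for a gas. Switch it and you read a barrier of 26.7 kcal/mol in free energy (harmonic, 1 M) above the separated molecules at ωB97M-V/def2-TZVP//B3LYP-D3(BJ)/def2-SVP in the gas phase. The same switch, with the low modes treated anew, brings a barrier of 27.5 kcal/mol in free energy (low modes after Grimme, 1 M) above the separated molecules at ωB97M-V/def2-TZVP//B3LYP-D3(BJ)/def2-SVP in the gas phase.

Where does the step lead? The step has a reaction energy of -29.7 kcal/mol in electronic energy between the separate, relaxed molecules of the two sides at ωB97M-V/def2-TZVP//B3LYP-D3(BJ)/def2-SVP in the gas phase. On that figure, the blind forecast of -33.0 kcal/mol for the reaction energy in electronic energy between the separate, relaxed molecules of the two sides at ωB97M-V/def2-TZVP//B3LYP-D3(BJ)/def2-SVP in the gas phase lies 3.3 kcal/mol under the calculated value. The path shows a reaction energy of -26.3 kcal/mol in electronic energy between the minima at the two ends of the path at ωB97M-V/def2-TZVP//B3LYP-D3(BJ)/def2-SVP in the gas phase. The path also carries a reaction energy of -29.9 kcal/mol in electronic energy between the minima at the two ends of the path at B3LYP-D3(BJ)/def2-SVP in the gas phase.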